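The bonds to be made and broken are named by the atom labels in this reaction: `COc1ccc([C:9]#[N+:3][CH2-:8])cc1.FC(F)(F)[CH:6]=[CH2:5]>>COc1ccc([C:9]2=[N:3][CH2:8][C@H:6](C(F)(F)F)[CH2:5]2)cc1`. The step drawn here, read from left to right, is a 1,3-dipolar cycloaddition of a nitrile ylide to an alkene. Two bonds have to be made, C9-C5 and C8-C6, both between carbons. None has to be broken outright: C5-C6 drops to a single bond, and the alkene's double bond is gone from the drawing of the product.

One molecule is the ylide, a chain of three atoms running from C9 through N3 to C8. C9 carries a benzene ring with a methoxy group at the para position, and a triple bond joins it to N3. N3 bears the formal positive charge. C8 is a methylene end with the formal negative charge, joined to N3 by a single bond as drawn. The two ends of this chain, C9 and C8, are the carbons that take new partners.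

The other molecule is the alkene. C5 is its bare methylene end, with two hydrogens. C6 carries one hydrogen and the trifluoromethyl group. The pairing as drawn puts C9, with its benzene ring, on the methylene carbon C5, and the methylene carbon C8 on C6, the carbon with the trifluoromethyl group.

The product is a five-membered ring of C9, N3, C8, C6 and C5, with no formal charges. New in it are the two carbon-carbon bonds, a double bond from C9 to N3 in place of the triple bond, and a stereocentre at C6, which bears its hydrogen and the trifluoromethyl group. The benzene ring and its methoxy group stay on C9 as they were. Gas phase, electronic energies, barriers from the complex of the two partners; the geometries come from B3LYP-D3(BJ)/def2-SVP. From the separated molecules this step's barrier at B3LYP-D3(BJ)/def2-SVP reads -3.0 kcal/mol: the minus sign means that the saddle point lies below them; they first bind to a complex 5.7 kcal/mol below them, and from that complex the barriers here are counted. One caution: in a basis of this size each partner borrows the other's basis functions once the two are close, which lowers the complex and the transition state by a few kcal/mol against the separated molecules (basis-set superposition). +1.5 kcal/mol: by so much this step's barrier moves from B3LYP-D3(BJ)/def2-SVP, 2.7 kcal/mol, to ωB97M-V/def2-TZVP, 4.2 kcal/mol. Over 193 steps of the class, computed alike, that change has a median of +1.3 kcal/mol; its middle eight tenths run from +0.5 kcal/mol to +1.9 kcal/mol: this step lies inside that span. In eight of ten or more of these steps the class's median, added to the barrier at B3LYP-D3(BJ)/def2-SVP, gave the barrier at ωB97M-V/def2-TZVP to within 0.8 kcal/mol: on a next step of the class computed alike allow for that much. On this step itself 2.7 kcal/mol with the median added gives 4.0 kcal/mol, 0.2 kcal/mol from the 4.2 kcal/mol at ωB97M-V/def2-TZVP: within that allowance; without the median added the miss is 1.5 kcal/mol; this step is one of the 193 steps counted.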